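The forecaster could see the two structures, the bonds that change, the level and the medium. It could see no number from the calculation: no energy, no length, no orbital. The drawing on the page is this reaction: `CC(=O)[C:8]#[N+:5][N-:4]C.OC[C:9]#[CH:6]>>CC(=O)[c:8]1[n:5][n:4](C)[cH:6][c:9]1CO`. As drawn, from left to right, this step is a 1,3-dipolar cycloaddition of a nitrile imine to an alkyne. Partner A is `C[N-:4][N+:5]#[C:8]C(C)=O`, which bears N4, N5 and C8, and partner B is `[CH:6]#[C:9]CO`, which bears C6 and C9.

Reading the drawing atom by atom, C8 carries the acetyl group and is bonded to N5. N5 is bonded to N4, and N4 carries the methyl group. In partner B, C6 is the terminal carbon of the triple bond and C9 carries the hydroxymethyl group. Two bonds form, C8-C9 and N4-C6. The product is a five-membered ring with two adjacent nitrogens, and the acetyl group and the hydroxymethyl group stand on neighbouring ring carbons. N4 keeps its methyl group and C6 keeps its hydrogen.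

From that drawing the forecaster reasoned toward a barrier. It thought the height would depend on the cost of bending the two partners toward each other. It also thought the height would depend on how well their frontier orbitals pair. It expected the acetyl group to lower the unoccupied level of partner A, which should help the pairing with partner B. It judged that the orientation drawn would be somewhat less favoured than the opposite one, and that this would add a little to the barrier. The forecaster inferred its figure for the barrier from these points.

The two new contacts came next. The forecaster reasoned that the carbon bearing the acetyl group would pull harder on partner B. The forecaster expected C8-C9 to be the shorter contact at the transition state and N4-C6 the longer one. On the look of that transition state, the forecaster reasoned that the step should release energy and that the bonds would still be long with the ring only partly formed. It concluded that the transition state would be central.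

Now to the calculation. To set the terms, here the level is ωB97M-V/def2-TZVP//B3LYP-D3(BJ)/def2-SVP in the gas phase, energies are told in free energy (harmonic, 1 M) and a barrier is measured from the complex of the two partners, save where something else is named. Start with the partners on their own. Partner A has the HOMO of partner A at -6.5 eV at B3LYP-D3(BJ)/def2-SVP and the LUMO of partner A at -1.6 eV at B3LYP-D3(BJ)/def2-SVP. Partner B brings the HOMO of partner B at -7.5 eV at B3LYP-D3(BJ)/def2-SVP and the LUMO of partner B at 0.4 eV at B3LYP-D3(BJ)/def2-SVP. Pairing these across the two partners, the gap from the HOMO of partner B to the LUMO of partner A at B3LYP-D3(BJ)/def2-SVP, 5.9 eV, is smaller than the gap from the HOMO of partner A to the LUMO of partner B at B3LYP-D3(BJ)/def2-SVP, 6.9 eV.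

Next comes the bill for reshaping each partner, and the electronic distortion energy of partner A at B3LYP-D3(BJ)/def2-SVP in the gas phase, 12.4 kcal/mol, is larger than that of partner B, 6.2 kcal/mol. On the other side of the ledger stands an electronic interaction energy of -20.2 kcal/mol between the two distorted partners at the transition state at B3LYP-D3(BJ)/def2-SVP in the gas phase.

How high is the step itself? With the saddle point and the minima on both sides kept as optimised at B3LYP-D3(BJ)/def2-SVP, the barrier in free energy (harmonic, 1 M) above the complex of the two partners in the gas phase comes to 12.4 kcal/mol at B3LYP-D3(BJ)/def2-SVP, 14.2 kcal/mol at M06-2X/6-31G(d), 12.2 kcal/mol at PBE0-D3(BJ)/def2-SVP, 16.1 kcal/mol at ωB97X-D/def2-TZVP and 15.0 kcal/mol at ωB97M-V/def2-TZVP. The blind forecast of 16.0 kcal/mol for the barrier in free energy (harmonic, 1 M) above the complex of the two partners at ωB97M-V/def2-TZVP//B3LYP-D3(BJ)/def2-SVP in the gas phase lies 1.0 kcal/mol over the calculated value and counts as a hit.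

On to the geometry of the saddle point. On the carbon side of the new ring, the optimised structure has C8-C9 measuring 2.38 Å at the transition state. The forecast of 2.25 Å for C8-C9 is 0.13 Å shorter than the calculated value and counts as a hit. The nitrogen side of the ring has N4-C6 measuring 2.47 Å. The forecast of 2.38 Å for N4-C6 is 0.09 Å shorter than the calculated value and counts as a hit. For comparison, the ring closes with C8-C9 measuring 1.43 Å at the product end of the path and N4-C6 measuring 1.37 Å. The whole step is worth a -102.7 kcal/mol reaction energy at ωB97M-V/def2-TZVP//B3LYP-D3(BJ)/def2-SVP in the gas phase, in free energy (harmonic, 1 M), between the minima at the two ends of the path.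

To read the bonds themselves, by bond order is meant the Wiberg bond order in the IAO basis, by charge the IAO charge, at B3LYP-D3(BJ)/def2-SVP. How far have they come at the saddle point? The two forming bonds show a bond order of 0.21 for C8-C9 at the transition state and a bond order of 0.16 for N4-C6. The bonds inside the partners show a bond order of 1.95 for C8-N5 and a bond order of 2.66 for C9-C6. C8-C9 has made 16% of its change in bond order, and N4-C6 has made 13% of its change in bond order. On average the two forming bonds stand at 14% of their change in bond order, with a synchronicity of 0.88 at the transition state. C8-C9 and N4-C6 are about equally far along at the transition state. The path has a single stage.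

That leaves the place of the saddle point along the path. The blind forecast that the transition state would be central does not hold: this is an early transition state.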